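Question: which bonds change between the two structures of `CCCc1ccc[c:9]([N+:4]#[C-:2])c1>>CCCc1ccc[c:9]([C:2]#[N:4])c1`, and how high is the barrier of this step? C9-C2 has to form and C9-N4 has to break. As drawn, from left to right, this step is a rearrangement of an isocyanide to a nitrile.

The reactant is built on a benzene ring of six carbon atoms. Four of these ring carbons carry one hydrogen atom each, and two carry substituents. One substituent is a straight propyl chain of three carbons, bound to the ring through its methylene end. The other is the isocyano group, and a single ring carbon stands between the two substituted positions. This group is bound to the ring through its nitrogen atom: the ring carbon C9 holds N4, and N4 holds C2 by a triple bond. N4 has two neighbours and bears a formal positive charge. C2 has N4 as its one neighbour and bears a formal negative charge. C9 has three neighbours, two ring carbons and N4, and carries no hydrogen. The two bonds that change share C9 as their common atom, and their other ends are the two atoms of the triple-bonded pair. The propyl chain and the four ring hydrogens stand as drawn on both sides of the arrow, and the two structures hold the same atoms. In the product, the new bond C9-C2 joins the ring directly to carbon. C2 now bears C9 and N4, and N4 is the terminal atom, with C2 as its one neighbour and the triple bond still between them. The group on the ring is now the cyano group, with C2 and N4 free of formal charge.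

Both barriers count from the reactant at its lowest located minimum, at B3LYP-D3(BJ)/def2-SVP in the gas phase, with geometries and harmonic frequencies of that level; in this class one molecule passes through the saddle point. Added here is the change in zero-point energy, the energy that a molecule's vibrations keep even at absolute zero. This reaction's barrier: 42.1 kcal/mol in electronic energy, 40.5 kcal/mol with zero-point energy; the correction is -1.6 kcal/mol. Over 192 counted reactions of the class: a median of -1.6 kcal/mol, -1.8 kcal/mol to -1.6 kcal/mol for four in five. A margin of 0.2 kcal/mol around the electronic barrier less 1.6 kcal/mol took in at least four in five of these reactions: keep it for a further reaction. Here: 40.5 kcal/mol with the median correction, 40.5 kcal/mol by the calculation: 0.0 kcal/mol apart, inside the margin.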